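`Cl[C:4]#[N+:9][O-:5].FC(F)[C:7](C(F)(F)F)=[O:3]`

Both reactions share one partner, `Cl[C:4]#[N+:9][O-:5]`, and both bring it to a ketone whose C7 bears a trifluoromethyl group. The step as drawn for the difluoromethyl member is `Cl[C:4]#[N+:9][O-:5].FC(F)[C:7](C(F)(F)F)=[O:3]>>FC(F)[C@:7]1(C(F)(F)F)[O:5][N:9]=[C:4](Cl)[O:3]1`. C4-O3 forms and O5-C7 forms in the same step, O3-C7 drops to a single bond, and C4-N9 drops from a triple to a double bond. The product holds a ring of five atoms: C7, O5, N9, C4 and O3. All of this carries over to the ethyl member.

What differs between the two reactions? One group on C7: the difluoromethyl group in `[O:3]=[C:7](C(F)F)C(F)(F)F`, the ethyl group in `CC[C:7](=[O:3])C(F)(F)F`. C7 gains a bond in this step. The varied group stands directly on that reacting atom, and O3, the other end of the carbonyl group, stands next to it.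

What does this one change do to the barrier? For the energies below, the level is ωB97M-V/def2-TZVP//B3LYP-D3(BJ)/def2-SVP in the gas phase, the energies are given in electronic energy and a barrier is counted from the separated molecules, unless something else is named. With that convention in place, the calculation finds that going from the difluoromethyl member to the ethyl member raises the barrier in electronic energy above the separated molecules at ωB97M-V/def2-TZVP//B3LYP-D3(BJ)/def2-SVP in the gas phase by 6.1 kcal/mol, from 1.4 kcal/mol to 7.5 kcal/mol.

What does the atom bearing the change look like at each transition state? The bond orders are of Wiberg's kind, in the IAO basis and the charges are IAO charges, at B3LYP-D3(BJ)/def2-SVP. The varied group stands on C7, the carbon end of the forming O5-C7. In the calculation, the charge on C7 at the transition state of the ethyl member, 0.31 e, is more positive than that at the transition state of the difluoromethyl member, 0.27 e.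

And the other new bond? C4-O3 has its oxygen end on O3, the atom next to C7. Here too the two members can be set side by side: the charge on O3 at the transition state of the difluoromethyl member, -0.39 e, is more positive than that at the transition state of the ethyl member, -0.42 e.

What of the rest of the transition state? On its position along the path, the transition state is early in both members. For the other reacting atoms and the two new bonds, the two members are about the same in the mean share of their change in bond order that the two forming bonds have made, the charge on C4, the charge on O5 and the synchronicity, all at the transition state.

Where does each step end? The ring `FC(F)[C@:7]1(C(F)(F)F)[O:5][N:9]=[C:4](Cl)[O:3]1` closes in the difluoromethyl member and `CC[C@@:7]1(C(F)(F)F)[O:5][N:9]=[C:4](Cl)[O:3]1` in the ethyl member, each with chlorine still on C4 and both carbon groups on C7. Between the two ends of the step, the reaction energy in electronic energy between the separate, relaxed molecules of the two sides at ωB97M-V/def2-TZVP//B3LYP-D3(BJ)/def2-SVP in the gas phase for the difluoromethyl member, -52.7 kcal/mol, is lower than that for the ethyl member, -50.2 kcal/mol.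

How far does the effect on the barrier hang on the level of theory? For the same pair, the optimised structures give a second comparison: the barrier in electronic energy above the separated molecules at B3LYP-D3(BJ)/def2-SVP in the gas phase for the difluoromethyl member, -0.4 kcal/mol, is lower than that for the ethyl member, 5.2 kcal/mol.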